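`FC[C:6](CF)=[O+:3][O-:7].C[OH:5]>>C[O:5][C:6](CF)(CF)[O:3][OH:7]`

`FC[C:6](CF)=[O+:3][O-:7].[OH2:5]>>FC[C:6](CF)([O:3][OH:7])[OH:5]`

The two reactions shown share their class: either one, taken from left to right as drawn, is an addition of the O-H bond of a single water or alcohol molecule across a carbonyl oxide, computed in the gas phase.

The single change between the two reactions is the group on O5: a methyl group in the methyl member, a hydrogen atom in the hydrogen member, in each case beside H5. The left-hand side of each reaction holds two molecules: the carbonyl oxide, in which C6 is doubly bonded to O3, O3 bears a positive charge and O7 a negative one, and the partner, methanol in the methyl member and water in the hydrogen member. The right-hand side holds one molecule. It has C6-O5 and O7-H5, which the left-hand side lacks; O5-H5 is gone, and C6-O3 drops to a single bond. The changed group sits on O5 on both sides, directly on an atom whose bonds change; on the right-hand side O5 links it to C6.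

Both reaction energies are defined alike: the difference between the separate, relaxed molecules of the two sides, with the left-hand side subtracted; neither the kind of energy nor the medium changes: each number is an electronic reaction energy in the gas phase; a difference of 1.0 kcal/mol or less is too close to call; above that, the lower reaction energy is the more negative or less positive one; the structures of reactants and products were optimised once, at B3LYP-D3(BJ)/def2-SVP, and both levels use them.

The methyl member has a reaction energy of -49.2 kcal/mol at B3LYP-D3(BJ)/def2-SVP, the hydrogen member one of -51.3 kcal/mol; the hydrogen member's reaction energy is the lower of the two, by 2.1 kcal/mol.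

At ωB97M-V/def2-TZVP the reaction energy of the methyl member is -48.6 kcal/mol and that of the hydrogen member -49.5 kcal/mol, 0.9 kcal/mol from each other: no lower member is named.

The difference, the hydrogen member's reaction energy less the methyl member's, is itself a reaction energy: that of a formal exchange, the hydrogen member's reaction run forwards and the methyl member's run backwards.

The methyl member's reaction energy shifts by +0.6 kcal/mol between B3LYP-D3(BJ)/def2-SVP and ωB97M-V/def2-TZVP; the hydrogen member's shifts by +1.8 kcal/mol; the difference between the two changes by 1.2 kcal/mol, from -2.1 kcal/mol to -0.9 kcal/mol.

Within the class (156 counted pairs from 119 reactions), 1.1 kcal/mol is the median size of a difference's change, 1.4 kcal/mol that of a reaction energy's shift; in eight pairs out of ten the change is 1.8 kcal/mol or less; of 99 pairs with a lower member at B3LYP-D3(BJ)/def2-SVP, that member is still the lower at ωB97M-V/def2-TZVP in 85, the other one in 1, and the call is too close in 13; this pair is one of the pairs counted for the class.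

Given a further pair from this class, the difference at B3LYP-D3(BJ)/def2-SVP serves as the estimate at ωB97M-V/def2-TZVP, to within 1.8 kcal/mol eight times out of ten; of the 99 ranked pairs the ranking survives in 85; single reaction energies are shifted more, but less than twice as much: 1.4 kcal/mol against 1.1 kcal/mol in the median; whether either level is right in itself, these counts do not say.

Carried over unchanged, this pair's difference would be off by 1.2 kcal/mol, within the 1.8 kcal/mol allowed; and a ranking is possible at B3LYP-D3(BJ)/def2-SVP (the hydrogen member lower) but not at ωB97M-V/def2-TZVP.

How often such an estimate holds was counted on some computed cases of the class; for further cases it may hold less often.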